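On the left of the reaction as drawn, `Clc1ccc([NH2+:3][BH3-:5])cc1.O=[C:9]=[O:8]>>Clc1ccc([NH:3][BH2:5])cc1.O=[CH:9][OH:8]`, N3 bears a benzene ring with chlorine para to it, two hydrogens, H3 among them, and B5. B5 bears three hydrogens, H5 among them, and the drawing puts a formal positive charge on N3 and a formal negative charge on B5. In the partner, C9 carries two oxygens, O8 among them, each by a double bond. On the right, the former H5 stands on C9 and the former H3 on O8, while N3 keeps one hydrogen and B5 keeps two. Two bonds form, H3-O8 and H5-C9, and two break, H3-N3 and B5-H5. C9-O8 drops to a single bond. The step drawn here, read from left to right, is a transfer of two hydrogens from an amine borane to carbon dioxide.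

The saddle point and the minima on both sides were optimised at B3LYP-D3(BJ)/def2-SVP in the gas phase; every other level in this discussion is a single point on those geometries. Two questions are open. How high does the saddle point stand above the separated molecules at each level, and what reaction energy does each level give? How far does each barrier lie from that of the geometry's own level? The discussion concerns these levels and this one saddle point, and it names none of them as right.

The level is B3LYP-D3(BJ)/def2-SVP in the gas phase and the energies are given in electronic energy, unless something else is named; a barrier is counted from the separated molecules. For the geometry's own level, the calculation gives a barrier of 13.9 kcal/mol in electronic energy above the separated molecules at B3LYP-D3(BJ)/def2-SVP in the gas phase. The step itself comes with a reaction energy of -6.3 kcal/mol in electronic energy between the separate, relaxed molecules of the two sides at B3LYP-D3(BJ)/def2-SVP in the gas phase.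

Two further levels keep the functional of the geometry's own level and exchange the basis set. With the first of these, the step has a barrier of 16.4 kcal/mol in electronic energy above the separated molecules at B3LYP-D3(BJ)/6-31G(d)//B3LYP-D3(BJ)/def2-SVP in the gas phase. The same level assigns it a reaction energy of -5.2 kcal/mol in electronic energy between the separate, relaxed molecules of the two sides at B3LYP-D3(BJ)/6-31G(d)//B3LYP-D3(BJ)/def2-SVP in the gas phase. Set against B3LYP-D3(BJ)/def2-SVP, B3LYP-D3(BJ)/6-31G(d)//B3LYP-D3(BJ)/def2-SVP raises the barrier, counted from the separated molecules, by 2.5 kcal/mol, both in electronic energy in the gas phase. The second basis set brings a barrier of 18.2 kcal/mol in electronic energy above the separated molecules at B3LYP-D3(BJ)/def2-TZVP//B3LYP-D3(BJ)/def2-SVP in the gas phase, and beside it stands a reaction energy of -4.9 kcal/mol in electronic energy between the separate, relaxed molecules of the two sides at B3LYP-D3(BJ)/def2-TZVP//B3LYP-D3(BJ)/def2-SVP in the gas phase. Set against B3LYP-D3(BJ)/def2-SVP, B3LYP-D3(BJ)/def2-TZVP//B3LYP-D3(BJ)/def2-SVP raises the barrier, counted from the separated molecules, by 4.3 kcal/mol, both in electronic energy in the gas phase.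

The next two levels keep the basis set and exchange the functional. One of them yields a barrier of 12.1 kcal/mol in electronic energy above the separated molecules at PBE0-D3(BJ)/def2-SVP//B3LYP-D3(BJ)/def2-SVP in the gas phase, along with a reaction energy of -5.8 kcal/mol in electronic energy between the separate, relaxed molecules of the two sides at PBE0-D3(BJ)/def2-SVP//B3LYP-D3(BJ)/def2-SVP in the gas phase. Set against B3LYP-D3(BJ)/def2-SVP, PBE0-D3(BJ)/def2-SVP//B3LYP-D3(BJ)/def2-SVP lowers the barrier, counted from the separated molecules, by 1.8 kcal/mol, both in electronic energy in the gas phase. The other yields a barrier of 17.4 kcal/mol in electronic energy above the separated molecules at ωB97X-D/def2-SVP//B3LYP-D3(BJ)/def2-SVP in the gas phase, along with a reaction energy of -6.0 kcal/mol in electronic energy between the separate, relaxed molecules of the two sides at ωB97X-D/def2-SVP//B3LYP-D3(BJ)/def2-SVP in the gas phase. Set against B3LYP-D3(BJ)/def2-SVP, ωB97X-D/def2-SVP//B3LYP-D3(BJ)/def2-SVP raises the barrier, counted from the separated molecules, by 3.5 kcal/mol, both in electronic energy in the gas phase.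

The remaining level differs from the geometry's own in both functional and basis set. There the step has a barrier of 18.8 kcal/mol in electronic energy above the separated molecules at M06-2X/6-311+G(d,p)//B3LYP-D3(BJ)/def2-SVP in the gas phase, and with it comes a reaction energy of -7.8 kcal/mol in electronic energy between the separate, relaxed molecules of the two sides at M06-2X/6-311+G(d,p)//B3LYP-D3(BJ)/def2-SVP in the gas phase. Set against B3LYP-D3(BJ)/def2-SVP, M06-2X/6-311+G(d,p)//B3LYP-D3(BJ)/def2-SVP raises the barrier, counted from the separated molecules, by 4.9 kcal/mol, both in electronic energy in the gas phase.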